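The nitrone `C=C/[CH:3]=[N+:5](/C)[O-:1]` carries a vinyl group on C3 and a methyl group on N5, with O1 as its oxygen. Its partner `C[C:7](C)=[CH:6]OC(F)(F)F` has two methyl groups on C7 and the trifluoromethoxy group on C6. The other member's partner, `C[C:7](C)=[CH:6]CC#N`, has the cyanomethyl group on C6 in that place.

Which atoms are reacting? Drawn in full, the trifluoromethoxy member is `C=C/[CH:3]=[N+:5](/C)[O-:1].C[C:7](C)=[CH:6]OC(F)(F)F>>C=C[C@H:3]1[N:5](C)[O:1][C:7](C)(C)[C@H:6]1OC(F)(F)F`. C3-C6 forms and O1-C7 forms, and C3, N5, O1, C7 and C6 close a ring of five atoms. The one change sits on C6, an atom that gains a bond.

What should that change do to the barrier? The forecaster reasoned that a cyano group behind a methylene spacer would do little to the double bond. An oxygen directly on C6 should polarise the double bond, and its inductive pull should lower the unoccupied level of the alkene. Its lone pairs might also stabilise positive character building at C6. The forecaster expected the trifluoromethoxy member to have the lower barrier, and it guessed how wide the gap would be.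

Here the level is ωB97M-V/def2-TZVP//B3LYP-D3(BJ)/def2-SVP in the gas phase, energies are told in electronic energy and a barrier is measured from the separated molecules, save where something else is named. The blind forecast that the trifluoromethoxy member would have the lower barrier does not hold: the barrier in electronic energy above the separated molecules at ωB97M-V/def2-TZVP//B3LYP-D3(BJ)/def2-SVP in the gas phase for the trifluoromethoxy member, 18.2 kcal/mol, is higher than that for the cyanomethyl member, 14.1 kcal/mol. In the calculation, the barrier in electronic energy above the separated molecules at ωB97M-V/def2-TZVP//B3LYP-D3(BJ)/def2-SVP in the gas phase of the trifluoromethoxy member lies 4.1 kcal/mol above that of the cyanomethyl member. As for the width of the gap, the blind forecast of 2.0 kcal/mol for the gap by which the trifluoromethoxy member would lie below the other, both barriers taken in electronic energy above the separated molecules at ωB97M-V/def2-TZVP//B3LYP-D3(BJ)/def2-SVP in the gas phase, came out 6.1 kcal/mol too large.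

What do the two transition states look like? Each is exo, and its reacting atoms form a ring of five atoms. The bond orders are of Wiberg's kind, in the IAO basis, at B3LYP-D3(BJ)/def2-SVP. C6 bears the group. The bond to ask about next is C3-C6, and then O1-C7 at the neighbouring carbon. The two members are about the same in the C3-C6 distance, the O1-C7 distance, the share of its change in bond order that C3-C6 has made and the share of its change in bond order that O1-C7 has made, all at the transition state.

How do the two forming bonds stand within each member? O1-C7 and C3-C6 are about equally far along at the transition state of the cyanomethyl member, and at the transition state of the trifluoromethoxy member, O1-C7 and C3-C6 are about equally far along. Where on the path do these structures lie? The transition state is central in both members.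

Where does the step end? In each product C3-N5 drops to a single bond and C6-C7 drops to a single bond. The reaction energy in electronic energy between the separate, relaxed molecules of the two sides at ωB97M-V/def2-TZVP//B3LYP-D3(BJ)/def2-SVP in the gas phase for the cyanomethyl member, -30.2 kcal/mol, is higher than that for the trifluoromethoxy member, -32.5 kcal/mol.

Last, a second look at the two barriers: the barrier in electronic energy above the separated molecules at B3LYP-D3(BJ)/def2-SVP in the gas phase for the trifluoromethoxy member, 13.8 kcal/mol, is higher than that for the cyanomethyl member, 9.5 kcal/mol.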